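How far has each of the two moving hydrogens travelled at the saddle point of this step? The reaction as drawn is `C[C:2]1=[CH:3]C=[C:1]([N+](=O)[O-])[CH2:5][CH2:11]1.O=C1OC(=O)[CH:10]=[CH:7]1>>C[c:2]1[cH:3]c[c:1]([N+](=O)[O-])[cH:5][cH:11]1.O=C1OC(=O)[CH2:10][CH2:7]1`. The step drawn here, read from left to right, is a transfer of two hydrogens from a dihydroarene to an alkene, drawn as one step. Partner A is `C[C:2]1=[CH:3]C=[C:1]([N+](=O)[O-])[CH2:5][CH2:11]1`, which bears C1, C2, C3, C5, H11, C11 and H5, and partner B is `O=C1[CH:7]=[CH:10]C(=O)O1`, which bears C7 and C10.

Partner A is a six-membered ring that carries a methyl group and a nitro group. Partner B is a five-membered ring in which two carbonyl groups are joined through a ring oxygen. Two bonds must break and two must form. H5-C5 and C11-H11 break on neighbouring ring carbons of partner A: C5 is bonded to C1, which bears the nitro group, and C11 is bonded to C2, which bears the methyl group. H5-C7 and H11-C10 form at the two alkene carbons of partner B, each of them bonded to a carbonyl carbon. Where do the four bonds stand at the saddle point, and do the two hydrogens travel as a pair?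

The optimised saddle point, with a single imaginary frequency of 1432i cm-1, has lengths of 1.43 Å for H5-C7 and 1.51 Å for H11-C10 and 1.32 Å for H5-C5 and 1.28 Å for C11-H11 at the transition state. For the progress of these bonds, the bond orders are of Wiberg's kind, in the IAO basis and the charges are IAO charges, at B3LYP-D3(BJ)/def2-SVP. On the side of partner A, H5-C5 has covered 45% of the way to its product bond order at the transition state, and C11-H11 has covered 41% of the way to its product bond order. On the side of partner B, H5-C7 has covered 43% of the way to its product bond order, and H11-C10 has covered 36% of the way to its product bond order. Over all four bonds, the four forming and breaking bonds have made 41% of their change in bond order on average, and the saddle point is central.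

What of the pairs? Along the path H5-C5 and C11-H11 change together. Likewise, along the path H5-C7 and H11-C10 change together. For the path as a whole, the path has a single stage.

Which partner gives up electrons on the way to this point? In the calculation, partner A has given up 0.24 e of charge at the transition state, and partner B has taken up 0.24 e of charge at the transition state. At one receiving carbon, the structures show C7 with a charge of -0.15 e at the reactant end of the path beside C7 with a charge of -0.25 e at the transition state.

How high is the saddle point, and where does the step end? Energies are given in electronic energy at ωB97X-D/def2-SVP//B3LYP-D3(BJ)/def2-SVP in the gas phase and a barrier is counted from the complex of the two partners, unless something else is named. The calculation gives the step a barrier that comes to 31.9 kcal/mol in electronic energy above the complex of the two partners at ωB97X-D/def2-SVP//B3LYP-D3(BJ)/def2-SVP in the gas phase. Beyond the saddle point comes a reaction energy that comes to -36.9 kcal/mol in electronic energy between the minima at the two ends of the path at ωB97X-D/def2-SVP//B3LYP-D3(BJ)/def2-SVP in the gas phase.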